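`CC(=O)/[CH:4]=[N+:9](/C)[CH2-:7].N#C/[CH:6]=[CH:2]/C#N`

Two bonds have to be made, C4-C6 and C7-C2, and the reaction as drawn shows which ends they join: `CC(=O)/[CH:4]=[N+:9](/C)[CH2-:7].N#C/[CH:6]=[CH:2]/C#N>>CC(=O)[C@@H:4]1[N:9](C)[CH2:7][C@H:2](C#N)[C@H:6]1C#N`. As drawn, from left to right, this step is a 1,3-dipolar cycloaddition of an azomethine ylide to an alkene. The left-hand molecule is the ylide, a chain of three atoms: C4, N9 and C7. C4 carries one hydrogen and an acetyl group and is double-bonded to N9. N9 carries a methyl group and a positive formal charge. C7 is a methylene end with a negative formal charge. The right-hand molecule is the alkene, in which C6 and C2 are joined by a double bond. Each of these two carbons carries one hydrogen and one cyano group, and the two cyano groups are drawn trans across that bond. The product is one neutral molecule built on a five-membered ring of one nitrogen and four carbons, in the sequence N9, C4, C6, C2, C7. No bond breaks outright. C6-C2 drops to a single bond. N9 has three single bonds in the product and no formal charge, and its double bond to C4 is gone. C4, C6 and C2 are each drawn as stereocentres in the ring, and C7 is a ring methylene between N9 and C2. The comparison is of electronic energies in the gas phase; both levels are run on one set of geometries, from B3LYP-D3(BJ)/def2-SVP; each reaction energy is taken between the separate, relaxed molecules of the two sides. From M06-2X/def2-TZVP to ωB97M-V/def2-TZVP this step's reaction energy goes from -51.8 kcal/mol to -56.3 kcal/mol: the reaction energy shifts by -4.5 kcal/mol. Among the 449 steps counted for this class, the shift has its median at -4.5 kcal/mol; -5.3 kcal/mol to -3.6 kcal/mol holds eight of ten; this step is among those counted and lies inside that span. On a further step of the class, take 4.5 kcal/mol off its reaction energy at M06-2X/def2-TZVP to estimate the one at ωB97M-V/def2-TZVP; 0.9 kcal/mol is the margin (how far that span reaches from its median); the margin tells how well the one level can stand in for the other in this class, not how accurate either is. On this step -51.8 kcal/mol less 4.5 kcal/mol gives -56.3 kcal/mol, which is the value computed at ωB97M-V/def2-TZVP to the tenth.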